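For the step `C=C[N:9]=[N+:3]=[N-:7].COC[CH:5]=[C:6](C)C>>C=C[N:9]1[N:3]=[N:7][C:6](C)(C)[C@@H:5]1COC`, what are the barrier, the lengths of the two forming bonds at the transition state and the character of that transition state?

The forecaster could see the structures, the bonds that change, the level and the medium; it could see no number from the calculation. As drawn, from left to right, this step is a 1,3-dipolar cycloaddition of an azide to an alkene. Partner A is `C=C[N:9]=[N+:3]=[N-:7]`, which bears N3, N7 and N9, and partner B is `COC[CH:5]=[C:6](C)C`, which bears C5 and C6. N9 carries the vinyl group and N7 is the free end of the azide; C5 carries the methoxymethyl group and C6 the two methyl groups. Two bonds form, N9-C5 and N7-C6, and the product holds a ring of five atoms: N9, N3, N7, C6 and C5.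

The forecaster judged the alkene to be electron-rich. It reasoned that the main orbital interaction would run from the filled orbital of the alkene to the empty orbital of the azide, but mistakenly put the largest lobe of that empty orbital on N9, when the lobe on the free end, N7, is larger. On that mistaken premise, N9 should engage C5 at a shorter distance. The forecaster expected N7-C6 to stay longer at the transition state, since C6 would carry two methyl groups. On the energy, the forecaster argued that the azide must bend and the double bond must be disrupted, with little charge stabilization to help. It expected a barrier somewhat above that of a simple terminal alkene, with the substituents on the double bond raising it further. The forecaster pictured the ring as only partly closed and concluded that the transition state would be central.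

The optimised structure has a single imaginary frequency of 337i cm-1, and along the path the bonds change in one stage. The path takes N9-C5 to an N9-C5 distance of 1.46 Å at the product end of the path, and the optimised geometry has an N9-C5 distance of 2.19 Å at the transition state. The forecast of 2.10 Å for N9-C5 is 0.09 Å shorter than the calculated value and counts as a hit. The other new bond reaches an N7-C6 distance of 1.50 Å at the product end of the path, and the computed saddle point has an N7-C6 distance of 2.13 Å at the transition state. The forecast of 2.35 Å for N7-C6 is 0.22 Å longer than the calculated value. The guess that N9-C5 would be shorter than N7-C6 at the transition state does not hold.

How far have the bonds come? Charges are IAO charges and bond orders are Wiberg bond orders in the IAO basis, at B3LYP-D3(BJ)/def2-SVP. The bonds of the azide chain stand at an N9-N3 bond order of 1.37 at the transition state and an N3-N7 bond order of 2.10, and the double bond of the alkene stands at a C5-C6 bond order of 1.48. The new bonds carry an N9-C5 bond order of 0.29 and an N7-C6 bond order of 0.34. On average the two forming bonds stand at 33% of their change in bond order. The blind forecast that the transition state would be central does not hold: this is an early transition state.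

That leaves the energy. For the energies, unless the sentence names something else, read every energy as electronic energy at ωB97M-V/def2-TZVP on geometries from B3LYP-D3(BJ)/def2-SVP in the gas phase and every barrier as measured from the separated molecules. In the distortion analysis, the 22.4 kcal/mol of electronic energy to distort partner A, the 8.5 kcal/mol of electronic energy to distort partner B and the electronic interaction energy of -16.9 kcal/mol between them add up to the barrier of 14.0 kcal/mol in electronic energy above the separated molecules at B3LYP-D3(BJ)/def2-SVP in the gas phase. The step as a whole comes with a reaction energy that comes to -35.5 kcal/mol in electronic energy between the separate, relaxed molecules of the two sides at ωB97M-V/def2-TZVP//B3LYP-D3(BJ)/def2-SVP in the gas phase. For the climb itself, the calculation gives a 20.9 kcal/mol barrier in electronic energy above the separated molecules at ωB97M-V/def2-TZVP//B3LYP-D3(BJ)/def2-SVP in the gas phase. The blind forecast of 22.0 kcal/mol for the barrier in electronic energy above the separated molecules at ωB97M-V/def2-TZVP//B3LYP-D3(BJ)/def2-SVP in the gas phase lies 1.1 kcal/mol over the calculated value and counts as a hit.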